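Six reacting atoms form the ring in which the bonds change at the transition state, and two molecules supply them. The diene `FC(F)(F)[C:3]([CH:8]=[CH2:1])=[CH2:6]` brings C1, C8, C3 and C6. C1 is the methylene end attached to C8, C6 is the methylene end attached to C3, and C3 also carries the trifluoromethyl group. The dienophile `COC(=O)[C:5](Cl)=[CH2:4]` brings C4 and C5: C4 is a methylene end, while C5 carries the chlorine and the methoxycarbonyl group.

The two ends of the diene can meet the two ends of the dienophile in two ways. In the para mode, C1-C5 and C6-C4 form, and the ring closes to `COC(=O)[C@@:5]1(Cl)[CH2:1][CH:8]=[C:3](C(F)(F)F)[CH2:6][CH2:4]1`. In the meta mode, C1-C4 and C6-C5 form, giving `COC(=O)[C@:5]1(Cl)[CH2:4][CH2:1][CH:8]=[C:3](C(F)(F)F)[CH2:6]1` on the endo path and `COC(=O)[C@@:5]1(Cl)[CH2:4][CH2:1][CH:8]=[C:3](C(F)(F)F)[CH2:6]1` on the exo path. These two drawings are mirror images, and the hand shown is arbitrary: each path gives both enantiomers. Counting round the six-membered ring of the para product, two ring atoms stand between C3 and C5 on either side; in the meta product, C6 links them directly. In both modes C8-C3 rises to a double bond, while C1-C8, C3-C6 and C5-C4 each drop to a single bond.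

Each mode comes in two forms, named for the methoxycarbonyl group on the dienophile: in endo it points towards the diene's two inner carbons, in exo away from them. One pair of molecules thus has four paths: exo para, endo para, endo meta and exo meta. What lengths do the forming bonds have at each transition state? What barrier does each path have? Can the four be told apart?

Two conventions apply from here on. Throughout, unless the sentence names something else, read every energy as electronic energy at ωB97M-V/def2-TZVP on geometries from B3LYP-D3(BJ)/def2-SVP in the gas phase and every barrier as measured from the separated molecules. Likewise, bond orders are Wiberg bond orders in the IAO basis, at B3LYP-D3(BJ)/def2-SVP.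

Start with the exo para path. Its optimised saddle point shows 2.55 Å for C1-C5 and 2.05 Å for C6-C4 at the transition state of the exo para path, and on average the two forming bonds stand at 34% of their change in bond order. The calculation assigns this path a barrier of 16.6 kcal/mol in electronic energy above the separated molecules at ωB97M-V/def2-TZVP//B3LYP-D3(BJ)/def2-SVP in the gas phase on the exo para path.

The endo para structure has 2.56 Å for C1-C5 and 2.05 Å for C6-C4 at the transition state of the endo para path, and on average the two forming bonds stand at 34% of their change in bond order. This path comes to a barrier of 16.1 kcal/mol in electronic energy above the separated molecules at ωB97M-V/def2-TZVP//B3LYP-D3(BJ)/def2-SVP in the gas phase on the endo para path.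

Turning to the meta mode, the endo meta structure has 2.09 Å for C1-C4 and 2.47 Å for C6-C5 at the transition state of the endo meta path, and on average the two forming bonds stand at 34% of their change in bond order. The path shows a barrier of 15.1 kcal/mol in electronic energy above the separated molecules at ωB97M-V/def2-TZVP//B3LYP-D3(BJ)/def2-SVP in the gas phase on the endo meta path.

For the exo meta path, the saddle point has 2.09 Å for C1-C4 and 2.46 Å for C6-C5 at the transition state of the exo meta path, and on average the two forming bonds stand at 35% of their change in bond order. Its computed value is a barrier of 16.3 kcal/mol in electronic energy above the separated molecules at ωB97M-V/def2-TZVP//B3LYP-D3(BJ)/def2-SVP in the gas phase on the exo meta path.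

Now the two endo paths can be set side by side. The barrier in electronic energy above the separated molecules at ωB97M-V/def2-TZVP//B3LYP-D3(BJ)/def2-SVP in the gas phase of the endo meta path and that of the endo para path lie 0.9 kcal/mol apart, which counts as about the same. In the calculation, the endo meta path and the endo para path lie too close to name a winner.

Within the meta mode, the barrier in electronic energy above the separated molecules at ωB97M-V/def2-TZVP//B3LYP-D3(BJ)/def2-SVP in the gas phase on the exo meta path, 16.3 kcal/mol, is higher than that on the endo meta path, 15.1 kcal/mol. For the two exo paths, the barrier in electronic energy above the separated molecules at ωB97M-V/def2-TZVP//B3LYP-D3(BJ)/def2-SVP in the gas phase on the exo meta path, 16.3 kcal/mol, and that on the exo para path, 16.6 kcal/mol, are about the same. The series as a whole shows a range of 1.5 kcal/mol between the lowest and the highest value of the barrier in electronic energy above the separated molecules at ωB97M-V/def2-TZVP//B3LYP-D3(BJ)/def2-SVP in the gas phase in the series.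

And the reaction energies of the four paths? In rising order of the reaction energy in electronic energy between the separate, relaxed molecules of the two sides at ωB97M-V/def2-TZVP//B3LYP-D3(BJ)/def2-SVP in the gas phase: the endo meta path, -52.8 kcal/mol, and the endo para path, -52.5 kcal/mol, and the exo para path, -52.5 kcal/mol, and the exo meta path, -52.1 kcal/mol, about the same. The gap between the two meta reaction energies can only come from the conformers computed.

What distinguishes the four transition states? As for their place along the path, the transition state is early in all four paths. Which of the two new bonds has come further in each? Within the para mode, C6-C4 is further along than C1-C5 at the transition state of the endo para path, and at the transition state of the exo para path, C1-C5 is less advanced than C6-C4. Within the meta mode, at the transition state of the endo meta path, C6-C5 is less advanced than C1-C4, and at the transition state of the exo meta path, C6-C5 is less advanced than C1-C4.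

How evenly do the two forming bonds advance in each mode? In rising order of the synchronicity at the transition state: the endo para path, 0.64, and the exo para path, 0.65, about the same; the endo meta path, 0.71, and the exo meta path, 0.72, about the same.

The endo pair can also be read at the level of the geometries. The endo para path then has a barrier of 7.9 kcal/mol in electronic energy above the separated molecules at B3LYP-D3(BJ)/def2-SVP in the gas phase on the endo para path. The endo meta path has a barrier of 7.1 kcal/mol in electronic energy above the separated molecules at B3LYP-D3(BJ)/def2-SVP in the gas phase on the endo meta path.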